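`CC[B:1](CC)[CH2:4]/[CH:8]=[CH:5]/OC(F)(F)F>>CC[B:1](CC)[C@@H:5](OC(F)(F)F)[CH:8]=[CH2:4]`

`CC[B:1](CC)[CH2:4]/[CH:8]=[CH:5]/CC#N>>CC[B:1](CC)[C@H:5](CC#N)[CH:8]=[CH2:4]`

The pair shown is made of two reactions of a single class: from left to right as drawn, a 1,3-borotropic shift of an allylboron compound each time.

Both the trifluoromethoxy member and the cyanomethyl member start from a boron atom, B1, that carries two ethyl groups and a three-carbon chain, and in both the chain runs through C4, C8 and C5 in that order. On the left-hand side of each reaction the chain is an allyl unit tied to boron through its methylene carbon C4, with the double bond between C8 and C5. The right-hand side of each is an isomer of its left-hand side: boron is attached at C5, and C4 is the terminal methylene end of a vinyl group. The right-hand side has the new bond B1-C5, and the bond B1-C4 is gone. C4-C8 rises to a double bond, and C8-C5 drops to a single bond. One group differs between the two: the trifluoromethoxy member carries a trifluoromethoxy group, the cyanomethyl member a cyanomethyl group. That group stands on C5 on both sides, directly on an atom whose bonds change. On the left-hand side C5 is the alkene carbon at the boron-free end of the chain; on the right-hand side it is the carbon that holds boron.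

The four reaction energies are computed at B3LYP-D3(BJ)/def2-SVP for the gas phase; a difference of 1.0 kcal/mol or less is too close to call; above that, the lower reaction energy is the more negative or less positive one; neither kind of energy has structures of its own: structures and harmonic frequencies are those of B3LYP-D3(BJ)/def2-SVP; both reaction energies are defined alike: the difference between the reactant and the product, each at its lowest located minimum, with the left-hand side subtracted; the zero-point-corrected energy of a molecule is its electronic energy together with what its harmonic vibrations hold at absolute zero.

In electronic energy the reaction energy of the trifluoromethoxy member is 0.5 kcal/mol and that of the cyanomethyl member 1.6 kcal/mol: a difference of 1.1 kcal/mol, and the trifluoromethoxy member lies lower.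

In the zero-point-corrected energy, 0.1 kcal/mol is computed as the reaction energy of the trifluoromethoxy member, 2.3 kcal/mol as that of the cyanomethyl member: a difference of 2.2 kcal/mol, and the trifluoromethoxy member lies lower.

The difference, the cyanomethyl member's reaction energy less the trifluoromethoxy member's, is itself a reaction energy: that of a formal exchange, the cyanomethyl member's reaction run forwards and the trifluoromethoxy member's run backwards.

On going from electronic energy to the zero-point-corrected energy the reaction energy of the trifluoromethoxy member shifts by -0.4 kcal/mol, the one of the cyanomethyl member by +0.7 kcal/mol; that takes the difference from +1.1 kcal/mol to +2.2 kcal/mol: a change of 1.1 kcal/mol.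

For this class the count runs over 88 pairs, which draw on 89 reactions: by size, reaction energies shift by 0.2 kcal/mol in the median and differences change by 0.4 kcal/mol; eight in ten differences change by no more than 0.6 kcal/mol; ranking is possible in electronic energy for 69 pairs: in the zero-point-corrected energy the ranking comes out the same in 69, opposite in none, too close to call in none; this pair is part of that count.

Looking ahead to the next pair of this class, take the difference as it stands in electronic energy and use that value in the zero-point-corrected energy: eight pairs out of ten stay within 0.6 kcal/mol; of the 69 ranked pairs the ranking survives in 69; here the difference is no steadier than a single reaction energy, whose median shift is 0.2 kcal/mol against 0.4 kcal/mol; the counts compare one setting with the other and give no verdict on the harmonic treatment.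

For this pair the rule is off by 1.1 kcal/mol, a miss outside the 0.6 kcal/mol that covers eight pairs in ten; the ranking is the same both times: the trifluoromethoxy member lies lower in electronic energy and in the zero-point-corrected energy.

How often such an estimate holds was counted on some computed cases of the class; for further cases it may hold less often.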